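`CC[C:8](C)=[C:9]=O.FC(F)[CH:4]=[O:5]>>CC[C@@:8]1(C)[C:9](=O)[O:5][C@H:4]1C(F)F`

`CO[C:8](C)=[C:9]=O.FC(F)[CH:4]=[O:5]>>CO[C@@:8]1(C)[C:9](=O)[O:5][C@H:4]1C(F)F`

One class holds both reactions shown: taken from left to right as drawn, either one is a [2+2] cycloaddition of a ketene with a carbonyl compound to a beta-lactone.

Same in both reactions: the left-hand side holds the carbonyl compound `FC(F)[CH:4]=[O:5]`, an aldehyde whose C4 bears a difluoromethyl group and is double-bonded to O5. Its partner is a ketene, with C8 double-bonded to C9 and C9 double-bonded to its oxygen; C8 also carries a methyl group in each. For the ethyl member that ketene is `CC[C:8](C)=[C:9]=O`, for the methoxy member `CO[C:8](C)=[C:9]=O`. The right-hand side is one molecule each time: `CC[C@@:8]1(C)[C:9](=O)[O:5][C@H:4]1C(F)F` for the ethyl member and `CO[C@@:8]1(C)[C:9](=O)[O:5][C@H:4]1C(F)F` for the methoxy member. Each of these contains a four-membered ring of three carbons and one oxygen. Its ring bonds link C8 to C9, C9 to O5, O5 to C4 and C4 to C8. Two bonds are new on the right-hand side, in both members: C8-C4 forms and C9-O5 forms. Two double bonds are gone: C8-C9 drops to a single bond, and C4-O5 drops to a single bond. The one group that is changed is ethyl in the ethyl member and methoxy in the methoxy member. It sits directly on C8, an atom whose bonds change, on the left-hand side and on the right-hand side alike. In the ethyl member a carbon joins it to C8; in the methoxy member an oxygen does.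

A reaction energy is, for both members, the difference between the separate, relaxed molecules of the two sides, left-hand side subtracted from right-hand side; what is compared throughout is the electronic reaction energy at B3LYP-D3(BJ)/def2-SVP; lower means more negative or less positive, and a lower member is named only where the two differ by more than 1.0 kcal/mol; the four numbers rest on the structures optimised in the gas phase.

The ethyl member's reaction energy in the gas phase amounts to -40.2 kcal/mol, the methoxy member's to -47.4 kcal/mol; the two differ by 7.2 kcal/mol, with the methoxy member the lower.

In a conductor-like polarizable continuum model of toluene the reaction energy of the ethyl member is -40.8 kcal/mol and that of the methoxy member -47.5 kcal/mol: a difference of 6.7 kcal/mol, and the methoxy member lies lower.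

Run the methoxy member's reaction forwards and the ethyl member's backwards, on paper: the energy of that exchange is the methoxy member's reaction energy less the ethyl member's.

As the medium changes, the ethyl member's reaction energy shifts by -0.6 kcal/mol, the methoxy member's by -0.1 kcal/mol; with its sign, the difference is -7.2 kcal/mol before and -6.7 kcal/mol after the change, 0.5 kcal/mol apart.

In this class, where 461 pairs of 357 reactions are counted, the median sizes are 0.2 kcal/mol for the shift of a reaction energy and 0.2 kcal/mol for the change of a difference; in eight pairs out of ten the change stays at 0.4 kcal/mol or less; 393 pairs can be ranked in the gas phase, and in the conductor-like model of toluene the ranking is unchanged in 387, reversed in none and lost, as too close, in 6; this pair was itself counted.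

For one more pair from the class, take the difference in the conductor-like model of toluene to be its value in the gas phase: within 0.4 kcal/mol of that value eight times out of ten; of the 393 ranked pairs the ranking survives in 387; for a single reaction energy the median shift, 0.2 kcal/mol, is not above the 0.2 kcal/mol by which a difference changes; the counts compare one setting with the other and give no verdict on the continuum model.

Held against that rule, this pair's difference changes by 0.5 kcal/mol, outside the rule's 0.4 kcal/mol; the methoxy member stays the lower member, in the gas phase and in the conductor-like model of toluene.

How often such an estimate holds was counted on some computed cases of the class; for further cases it may hold less often.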